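`CC(C)(C)C[C@:4]1(F)[N:7]=[N:6]1`

The bonds in question are C4-N7 and C4-N6, in the step drawn as `CC(C)(C)C[C@:4]1(F)[N:7]=[N:6]1>>CC(C)(C)C[C:4]F.[N:7]#[N:6]`. The step drawn here, read from left to right, is a loss of dinitrogen from a diazirine to a carbene. On the left stands one molecule, `CC(C)(C)C[C:4]1(F)[N:7]=[N:6]1`, a three-membered ring of C4, N6 and N7 with a double bond between the two nitrogens. Besides those two nitrogens, C4 carries a fluorine atom and a neopentyl group. On the right stand two separate molecules, the carbene `CC(C)(C)C[C:4]F` and dinitrogen `[N:7]#[N:6]`. C4-N7 and C4-N6 are both gone on the product side, and the ring is gone with them. C4 has four bonds on the left and two on the right. N7-N6 rises to a triple bond. Each nitrogen has three bonds in both drawings: on the left one to C4 and two to its partner, on the right all three to its partner. No new bond joins atoms that stood apart on the left. Energies, geometries and harmonic frequencies alike come from B3LYP-D3(BJ)/def2-SVP, gas phase; in this class one molecule becomes two; a reaction energy here is the product side's energy less the reactant side's, taken between the separate, relaxed molecules of the two sides. For this step the calculation gives a reaction energy of 14.0 kcal/mol in electronic energy and of 9.4 kcal/mol with zero-point energy: its correction is -4.6 kcal/mol. Splitting one molecule into two turns some vibrations into free motion; each vibration holds zero-point energy even at absolute zero, and the product side carries less of that energy. Class aside, over 8,144 computed steps in which one molecule becomes two, none larger than 24 non-hydrogen atoms, the corrections have their median at -3.8 kcal/mol; -5.0 kcal/mol to -2.4 kcal/mol holds four in five; for a step whose class is not counted, that gives: electronic reaction energy less 3.8 kcal/mol, margin 1.4 kcal/mol. Among 107 counted steps of this class the median correction is -4.1 kcal/mol; -4.4 kcal/mol to -3.2 kcal/mol holds four in five; this step lies under that range. For a further step of the class: take 4.1 kcal/mol off its electronic reaction energy to obtain the one with zero-point energy; margin 0.9 kcal/mol, as far as that range reaches from the median; neither margin says how accurate a reaction energy is at this level: each measures the spread of the correction. This step by the coarser rule: 10.2 kcal/mol, against 9.4 kcal/mol from the calculation, a gap of 0.8 kcal/mol, inside that rule's margin of 1.4 kcal/mol. Worked with the class's median, 14.0 kcal/mol less 4.1 kcal/mol comes to 9.9 kcal/mol, 0.5 kcal/mol from the computed 9.4 kcal/mol, inside the class's margin of 0.9 kcal/mol; here the class's rule comes nearer; a step beyond the end of the class's range that lies nearer the median can still lie inside the class's margin, which is that range's longer side. On the same geometries the more reliable ωB97M-V/def2-TZVP gives this step an electronic reaction energy of +6.8 kcal/mol.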